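The reaction as drawn is `F[C:4]1=[CH:13][CH2:5][CH2:6][CH:2]=[CH:10]1.Cl[C:7]#[CH:12]>>F[c:4]1[cH:13][cH:5][cH:6][cH:2][cH:10]1.Cl[CH:7]=[CH2:12]`. The step drawn here, read from left to right, is a transfer of two hydrogens from a cyclohexadiene to an alkyne, drawn as one step. The cyclohexadiene is a six-membered ring with two adjacent methylene carbons, C5 and C6, and these are the atoms that hand over hydrogen: C5 carries H5 and C6 carries H6. C5 is bonded to C13 and C6 to C2, each of them a carbon of a ring double bond, C4-C13 on one side and C2-C10 on the other, and the single bond C10-C4 links these two double bonds. Fluorine sits on C4, two bonds from C5 and three from C6, and is attached to no reacting atom. The alkyne is a two-carbon molecule with the triple bond C12-C7: C7 bears chlorine and C12 bears hydrogen. In the step, the C5-H5 and C6-H6 bonds break, while H5-C12 and H6-C7 form. The ring that results is the benzene ring of fluorobenzene, in which C5 and C6 each bear one hydrogen. The second product is chloroethene, with C12-C7 now a double bond, two hydrogens on C12, and chlorine and one hydrogen on C7. In this class two molecules meet at the saddle point; its barriers here are measured from the separated molecules, at B3LYP-D3(BJ)/def2-SVP, on that level's own geometries and harmonic frequencies, each gas ideal at 1 atm, 298.15 K. From electronic to Gibbs free energy a barrier adds three changes: zero-point energy, thermal enthalpy, and entropy times minus the temperature. For this step the calculation gives 21.9 kcal/mol in electronic energy and 29.6 kcal/mol in free energy: its correction is +7.7 kcal/mol. +11.2 kcal/mol is the entropy term by itself: where two molecules moved and turned freely, one unit does so at the saddle point, and the rest has become vibration. A median correction of +7.6 kcal/mol comes from 46 counted steps of the class; the range +7.1 kcal/mol to +9.1 kcal/mol covers four of five; the step told here lies inside that range. Once 7.6 kcal/mol was added, the electronic barrier came within the margin, 1.5 kcal/mol, of the barrier in free energy in at least four of five counted steps; estimate a further step likewise. Applied here the rule yields 29.5 kcal/mol, the calculation 29.6 kcal/mol; that leaves 0.1 kcal/mol, which is inside the margin. B3LYP-D3(BJ)/def2-SVP puts this step's electronic barrier too low: on the same geometries ωB97M-V/def2-TZVP gives 32.8 kcal/mol.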